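`COC(OC)[C:6]#[N+:4][S-:8].C[C:9]#[C:2]C(F)(F)F`

A dimethoxymethyl group sits on C6, a methyl group on C9 and a trifluoromethyl group on C2 in the reaction as drawn: `COC(OC)[C:6]#[N+:4][S-:8].C[C:9]#[C:2]C(F)(F)F>>COC(OC)[c:6]1[n:4][s:8][c:9](C)[c:2]1C(F)(F)F`. The step drawn here, read from left to right, is a 1,3-dipolar cycloaddition of a nitrile sulfide to an alkyne.

What are the two molecules on the left? One is `COC([C:6]#[N+:4][S-:8])OC`, a chain of three reacting atoms in the order C6, N4, S8. C6 is joined to N4 by a triple bond, N4 bears a formal plus charge, and S8 bears a formal minus charge. Neither N4 nor S8 carries a substituent. The other molecule is `C[C:9]#[C:2]C(F)(F)F`, in which a triple bond joins C9 to C2.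

What stands on the right? There is one neutral molecule, `COC(OC)[c:6]1[n:4][s:8][c:9](C)[c:2]1C(F)(F)F`, and neither N4 nor S8 bears a formal charge in it. Its five-membered ring runs C6, N4, S8, C9, C2 and back to C6, with nitrogen and sulfur as neighbours.

Which bonds are new? Two bonds form. C6-C2 is a new bond, and it puts the dimethoxymethyl and trifluoromethyl groups on neighbouring ring atoms. S8-C9 is the other new bond, and it places the methyl-bearing ring carbon next to sulfur.

Which bonds are gone? No atom leaves its partner, but both triple bonds of the left side are gone as triple bonds: C6-N4 and C2-C9 remain as bonds of the ring.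

Only the level of the energy changes: the geometries are those of B3LYP-D3(BJ)/def2-SVP; electronic energies in the gas phase are used throughout; each reaction energy is taken between the separate, relaxed molecules of the two sides. The reaction energy of this step is -85.6 kcal/mol at B3LYP-D3(BJ)/def2-SVP, -90.9 kcal/mol at ωB97M-V/def2-TZVP: a shift of -5.3 kcal/mol. For this class (396 counted steps), the median shift is -6.5 kcal/mol, with eight of ten between -8.3 kcal/mol and -4.7 kcal/mol; this step, one of those counted, lies inside that span. As to a further step of the class, the reaction energy at ωB97M-V/def2-TZVP is estimated as the one at B3LYP-D3(BJ)/def2-SVP less 6.5 kcal/mol, usually to within 1.8 kcal/mol, as far as that span reaches from the median; the margin is on the shift between the two levels alone, not on how accurate either level is. For this step the rule yields -85.6 kcal/mol less 6.5 kcal/mol, that is -92.1 kcal/mol; at ωB97M-V/def2-TZVP the calculation gives -90.9 kcal/mol; 1.2 kcal/mol apart, inside the margin.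

How often such an estimate holds was counted on some computed cases of the class; for further cases it may hold less often.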